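Which bonds form and which break? I write the reaction out: `O[C@H:1]1[CH2:9][C@H:11]1O>>O/[CH:1]=[CH:9]\[CH2:11]O`. I go through it bond by bond. C11-H9 forms. C9-H9 breaks. C1-C11 breaks. One bond forms and two break. C1-C9 rises to a double bond. That is the whole list, and I commit to it.

Now the molecule itself. It starts as `O[C@H:1]1[CH2:9][C@H:11]1O`. This is a cyclopropane. The ring carbons are C1, C9 and C11. C1 and C11 each bear a hydroxyl group. C9 is the methylene corner, and H9 is one of its hydrogens. H9 leaves C9 and lands on C11. C1-C11 is the ring bond between the two carbons that bear hydroxyl groups. It breaks, and the ring is open. What remains is `O/[CH:1]=[CH:9]\[CH2:11]O`, a chain of three carbons. C1 keeps its hydroxyl group and now shares a double bond with C9. That end is an enol. C11 keeps its hydroxyl group too, and it holds the former H9 beside the hydrogen it already had. That end is a primary alcohol. No atom has left the molecule. At the transition state the reacting atoms form a ring of four atoms.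

Which bonds change in the other case? I write it out too: `C([CH:4]=[O:2])[CH2:13][CH2:3][OH:5]>>[O:5]=[CH2:3].C1[CH:4]([OH:2])[CH2:13]1`. C13-C4 forms. O2-H5 forms. C3-C13 breaks. O5-H5 breaks. Two bonds form and two break. C3-O5 rises to a double bond. C4-O2 drops to a single bond.

The starting molecule is `C([CH:4]=[O:2])[CH2:13][CH2:3][OH:5]`. It is a chain of four carbons. C4 is the aldehyde carbon and O2 is its oxygen. An unlabelled methylene joins C4 to C13. C13 is joined to C3, and C3 bears the hydroxyl group, O5 with H5. I follow the hydrogen. H5 leaves O5 and goes to O2. C3 lets go of C13 and departs with O5. That fragment is `[O:5]=[CH2:3]`, formaldehyde. C13 then bonds to C4. C4, C13 and the unlabelled methylene are now joined in a ring. The result is `C1[CH:4]([OH:2])[CH2:13]1`, cyclopropanol, with the new hydroxyl group, O2 and H5, on C4. The aldehyde is gone. At the transition state the reacting atoms form a ring of six atoms.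

Now I set the two side by side, reading only the drawings. Both start from a single molecule with two oxygen atoms. Both involve a three-membered carbon ring. The first reaction opens one. The second reaction builds one. Both move a hydrogen. In the first reaction it goes from carbon to carbon. In the second reaction it goes from oxygen to oxygen. Both end with a double bond that was absent at the start: carbon to carbon in the first reaction, carbon to oxygen in the second reaction. The second reaction also gives up a carbonyl group. The first reaction has none at the start. The carbon count differs too, three against four. And the count of molecules at the end? I note that the second reaction turns one molecule into two, the first reaction one into one; in both a hydrogen is among the atoms whose bonds form or break.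

How high is each barrier, and in which kind of energy? The conventions come ahead of any number.

All barriers here stand at ωB97M-V/def2-TZVP on geometries from B3LYP-D3(BJ)/def2-SVP in the gas phase; each barrier is counted from the minimum at the reactant end of the path. Temperature 298.15 K; zero-point and thermal terms from the frequencies at B3LYP-D3(BJ)/def2-SVP. For the first reaction, in kcal/mol: 63.4 in electronic energy, 61.1 with zero-point energy, 61.0 as an enthalpy, 61.2 as a free energy (harmonic, 1 atm), 61.2 as a free energy (low modes after Grimme, 1 M). From electronic energy to free energy, the second reaction's barrier in kcal/mol reads 64.6, 60.6 (zero-point energy added), 60.2 (enthalpy), 61.2 (free energy, harmonic, 1 atm), 61.1 (free energy, low modes after Grimme, 1 M).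

What does zero-point energy do to each barrier? In the calculation, zero-point energy shifts the second reaction's barrier by -4.0 kcal/mol and the first reaction's by -2.3 kcal/mol; 1.7 kcal/mol lies between the two steps, and the lower one is the second reaction's. Next is the step from enthalpy to free energy. Here going from enthalpy to free energy (harmonic, 1 atm) moves the first reaction's barrier by +0.2 kcal/mol and the second's by +1.0 kcal/mol: about the same step in both.

Are these zero-point steps ordinary for reactions of their kind? I hold each against its own class. For the one, among the 5,363 computed reactions in which one molecule stays one the zero-point step has a median of -2.2 kcal/mol and its first and last tenth at -3.9 kcal/mol and -0.9 kcal/mol: the first reaction's, -2.3 kcal/mol, lies between these two tenths. For the other, among the 1,588 computed reactions in which one molecule ends as more the zero-point step has a median of -4.2 kcal/mol and its first and last tenth at -6.1 kcal/mol and -2.3 kcal/mol: the second reaction's, -4.0 kcal/mol, lies between these two tenths.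

What does the change of standard state do? Moving the standard state from 1 atm to 1 M leaves both free-energy barriers as they are: in each reaction one species goes in and one saddle point comes out.

Which barrier stands above the other at each end of the ladder? On the computed numbers, the second reaction's barrier is the higher by 1.2 kcal/mol in electronic energy and the lower by 0.1 kcal/mol in free energy (low modes after Grimme, 1 M): the two have changed places.

How often does the zero-point step go this way in such pairs? Across the computed pairs, the zero-point step is the lower for the reaction whose molecule ends as more, as in 73 of 100 pairs of this kind.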